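Let us begin with what we can read off the board. The acetoxymethyl member, as drawn, is `C1CC1[N+:3](=[CH2:9])[O-:5].CC(=O)OCC[C:6]#[CH:4]>>CC(=O)OCC[C:6]1=[CH:4][CH2:9][N:3](C2CC2)[O:5]1`. The dimethylcarbamoyl member is `C1CC1[N+:3](=[CH2:9])[O-:5].CN(C)C(=O)C[C:6]#[CH:4]>>CN(C)C(=O)C[C:6]1=[CH:4][CH2:9][N:3](C2CC2)[O:5]1`. The nitrone `[CH2:9]=[N+:3]([O-:5])C1CC1` is the same molecule in both: C9 is a methylene end, N3 carries the cyclopropyl group and the positive formal charge, and O5 carries the negative one. On the alkyne, C4 is the terminal carbon and still has its hydrogen. C6 is the internal carbon, and in both members it bears a methylene group. Only beyond that methylene do the two partners part ways. In `[CH:4]#[C:6]CCOC(C)=O` a second methylene comes next, and then the ester oxygen of the acetate. In `[CH:4]#[C:6]CC(=O)N(C)C` the carbonyl carbon of the dimethylamide group stands directly on the methylene. The change therefore touches no atom that gains a bond; it sits on the methylene next to one. What must happen is the same on both drawings: C9-C4 forms, O5-C6 forms, C4-C6 drops to a double bond, and C9-N3 drops to a single bond. The product as drawn holds a ring of five atoms.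

What should so remote a change do? The forecaster reasoned that the pull of the ester oxygen would be weak at that distance. It reasoned that the amide carbonyl would reach the triple bond more effectively from one bond closer. The forecaster argued that a lowered empty orbital on the alkyne should make it a slightly better partner for the filled orbital of the dipole. The forecaster expected the dimethylcarbamoyl member to have the lower barrier. The forecaster judged that the saturated carbon in between would damp the effect. The forecaster guessed a figure for the gap.

Energies are given in electronic energy at ωB97M-V/def2-TZVP//B3LYP-D3(BJ)/def2-SVP in the gas phase and a barrier is counted from the separated molecules, unless something else is named. In the calculation, the barrier in electronic energy above the separated molecules at ωB97M-V/def2-TZVP//B3LYP-D3(BJ)/def2-SVP in the gas phase of the dimethylcarbamoyl member lies 1.1 kcal/mol below that of the acetoxymethyl member. The blind forecast that the dimethylcarbamoyl member would have the lower barrier holds: the barrier in electronic energy above the separated molecules at ωB97M-V/def2-TZVP//B3LYP-D3(BJ)/def2-SVP in the gas phase for the dimethylcarbamoyl member, 11.5 kcal/mol, is lower than that for the acetoxymethyl member, 12.6 kcal/mol. As for the size of the gap, the blind forecast of 1.2 kcal/mol for the gap by which the dimethylcarbamoyl member would lie below the other, both barriers taken in electronic energy above the separated molecules at ωB97M-V/def2-TZVP//B3LYP-D3(BJ)/def2-SVP in the gas phase, came out 0.1 kcal/mol too large, which counts as a hit.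

Now we put the two transition states side by side. Bond orders are Wiberg bond orders in the IAO basis and charges are IAO charges, at B3LYP-D3(BJ)/def2-SVP. We start with where each one stands on its path: the transition state is early in both members. The changed chain hangs on C6. The bond to ask about is O5-C6, and then C9-C4 at the terminal end, along with the charges on the four atoms that carry them. The two members are about the same in the share of its change in bond order that C9-C4 has made, the share of its change in bond order that O5-C6 has made, the charge on C9, the charge on O5, the charge on C4 and the charge on C6, all at the transition state.

Next we go to where the step ends, at the product: the reaction energy in electronic energy between the separate, relaxed molecules of the two sides at ωB97M-V/def2-TZVP//B3LYP-D3(BJ)/def2-SVP in the gas phase for the acetoxymethyl member, -53.2 kcal/mol, and that for the dimethylcarbamoyl member, -52.9 kcal/mol, are about the same.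

One last pair of barriers goes on the board: the barrier in electronic energy above the separated molecules at B3LYP-D3(BJ)/def2-SVP in the gas phase for the acetoxymethyl member, 6.5 kcal/mol, is higher than that for the dimethylcarbamoyl member, 5.2 kcal/mol.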